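`N#C[C:1]([CH:7]=[CH2:3])=[CH2:6].N#C[C:8]#[CH:5]`

Bonds to make: C3-C5 and C6-C8, in the step `N#C[C:1]([CH:7]=[CH2:3])=[CH2:6].N#C[C:8]#[CH:5]>>N#C[C:1]1=[CH:7][CH2:3][CH:5]=[C:8](C#N)[CH2:6]1`. Nothing has to break outright. The rest of the bookkeeping: C3-C7 and C1-C6 each drop to a single bond, C7-C1 rises to a double bond, and C5-C8 drops to a double bond.

Reading the drawing: C1 carries one cyano group and C8 the other. C6 is the methylene end on C1, C3 is the methylene end on C7, and C5 is the alkyne carbon that keeps its hydrogen. C3 bonds to C5 and C6 bonds to C8, so the product ring has six atoms: C1, C7, C3, C5, C8 and C6. In that ring C6 stands between the two carbons with cyano groups.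

The step drawn here, read from left to right, is a Diels-Alder reaction with an alkyne as the dienophile.

What I want pinned down for later: one saddle point, several numbers, all of them correct. How high is the barrier? From which starting point is it counted? What happens to it when the same structures go to another level? And what happens when a continuum solvent is switched on?

Convention for these notes: here the level is ωB97M-V/def2-TZVP//B3LYP-D3(BJ)/def2-SVP in the gas phase, energies are told in electronic energy and a barrier is measured from the separated molecules, save where something else is named. With that, the saddle point of this step carries a 20.5 kcal/mol barrier at ωB97M-V/def2-TZVP//B3LYP-D3(BJ)/def2-SVP in the gas phase, in electronic energy, above the separated molecules.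

The two partners also form a complex at the reactant end of the path, and that minimum is a zero of its own. The same saddle point then has a 22.6 kcal/mol barrier at ωB97M-V/def2-TZVP//B3LYP-D3(BJ)/def2-SVP in the gas phase, in electronic energy, above the complex of the two partners. How far apart do the two zeros lie? Counted from the complex of the two partners the barrier in electronic energy at B3LYP-D3(BJ)/def2-SVP in the gas phase is 2.8 kcal/mol higher than counted from the separated molecules. The depth of the complex is no sharp number here: in a double-zeta basis close partners borrow each other's basis functions, and that lowers both the complex and the transition state by a few kcal/mol against the separated molecules.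

Now keep the geometries fixed and change only the method and the basis. Set side by side, one set of structures, the saddle point and the minima on both sides as optimised at B3LYP-D3(BJ)/def2-SVP, gives a barrier in electronic energy above the separated molecules in the gas phase of 14.8 kcal/mol at B3LYP-D3(BJ)/def2-SVP, 16.9 kcal/mol at B3LYP-D3(BJ)/def2-TZVP, 20.2 kcal/mol at ωB97X-D/6-311+G(d,p), 18.9 kcal/mol at ωB97X-D/def2-SVP and 20.5 kcal/mol at ωB97M-V/def2-TZVP. Each shift against the geometry's own level deserves a line in these notes. The first shift to note: from B3LYP-D3(BJ)/def2-SVP to B3LYP-D3(BJ)/def2-TZVP//B3LYP-D3(BJ)/def2-SVP the barrier, counted from the separated molecules, rises by 2.1 kcal/mol; both barriers are in electronic energy in the gas phase. Next, from B3LYP-D3(BJ)/def2-SVP to ωB97X-D/def2-SVP//B3LYP-D3(BJ)/def2-SVP the barrier, counted from the separated molecules, rises by 4.1 kcal/mol; both barriers are in electronic energy in the gas phase. And then, from B3LYP-D3(BJ)/def2-SVP to ωB97X-D/6-311+G(d,p)//B3LYP-D3(BJ)/def2-SVP the barrier, counted from the separated molecules, rises by 5.4 kcal/mol; both barriers are in electronic energy in the gas phase.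

Last comes the medium, with two continuum models for each of two solvents. For the first solvent, going from the gas phase to a conductor-like polarizable continuum model of toluene at B3LYP-D3(BJ)/def2-SVP, in electronic energy, moves the barrier, counted from the separated molecules, by 0.8 kcal/mol: the two values count as about the same. With the other model of that solvent, going from the gas phase to the SMD (solvation model based on density) continuum model of toluene at B3LYP-D3(BJ)/def2-SVP, in electronic energy, lowers the barrier, counted from the separated molecules, by 1.2 kcal/mol. Turning to the second solvent, going from the gas phase to a conductor-like polarizable continuum model of acetonitrile at B3LYP-D3(BJ)/def2-SVP, in electronic energy, lowers the barrier, counted from the separated molecules, by 1.6 kcal/mol. Its other model completes the set: going from the gas phase to the SMD (solvation model based on density) continuum model of acetonitrile at B3LYP-D3(BJ)/def2-SVP, in electronic energy, lowers the barrier, counted from the separated molecules, by 2.7 kcal/mol.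

Where does the step lead? The step shows a reaction energy of -66.1 kcal/mol at B3LYP-D3(BJ)/def2-SVP in the gas phase, in electronic energy, between the minima at the two ends of the path. The same path has a reaction energy of -66.2 kcal/mol at ωB97M-V/def2-TZVP//B3LYP-D3(BJ)/def2-SVP in the gas phase, in electronic energy, between the minima at the two ends of the path.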